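Student: In `N#Cc1n[cH:8][cH:3][nH:5]1>>[N-]=C=C1[N+]#[C:8][CH2:3][NH:5]1`, how high is the barrier for moving H8 from one ring carbon to the next, and what does the transition state look like?

Tutor: Let me begin with a forecaster who saw only the two structures. The forecaster thought at once of a hydrogen passing over the carbon-carbon bond of the five-membered ring. The drawn structures give the frame. In `N#Cc1n[cH:8][cH:3][nH:5]1` the hydrogen H8 sits on C8, the carbon next to the ring nitrogen that bears no hydrogen. Its neighbour C3 is bonded to N5, the nitrogen that bears a hydrogen. In `[N-]=C=C1[N+]#[C:8][CH2:3][NH:5]1` C3 carries two hydrogens, the nitrogen next to C8 is drawn with a positive charge, and the outer nitrogen of the former cyano group is drawn with a negative charge. So C8-H8 breaks and C3-H8 forms, and the three atoms C8, H8 and C3 make up the small ring of the transition state.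

The forecaster reasoned that the product should lie high above the reactant, because the ring would give up its cyclic conjugation and separated charges would have to be carried without any medium around them. It reasoned that the barrier would have to lie above that reaction energy. The forecaster argued that a shift of this kind should be costly in its own right, on the mistaken premise that the single orbital of the hydrogen would overlap poorly with two carbons at once; in fact that spherical orbital is well suited to bridging neighbouring carbons. On the position, the forecaster expected the hydrogen to bridge both carbons while standing on the product side. It guessed that C3-H8 would be the shorter of the two contacts, and that both would be stretched beyond an ordinary bond of carbon to hydrogen.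

Now to what the calculation gives, geometry first. For reference, the hydrogen starts with a C8-H8 distance of 1.09 Å at the reactant end of the path and ends with a C3-H8 distance of 1.10 Å at the product end of the path. At the saddle point the calculation finds that C3-H8 at the transition state, 1.23 Å, is shorter than C8-H8, 1.43 Å. The saddle point has a single imaginary frequency of 1001i cm-1. To say how far the bonds have come we need a convention: by bond order is meant the Wiberg bond order in the IAO basis, by charge the IAO charge, at B3LYP-D3(BJ)/def2-SVP. By that count, the two forming and breaking bonds have made 64% of their change in bond order on average at the transition state, and C8-H8 and C3-H8 are about equally far along at the transition state. Along the whole way, the path has a single stage.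

Then the energies, again with a convention: barriers are counted from the minimum at the reactant end of the path; unless something else is named they are given in electronic energy, in the gas phase, at ωB97M-V/def2-TZVP//B3LYP-D3(BJ)/def2-SVP. The calculation gives a reaction energy of 73.1 kcal/mol in electronic energy between the minima at the two ends of the path at ωB97M-V/def2-TZVP//B3LYP-D3(BJ)/def2-SVP in the gas phase. The climb comes out as an 82.3 kcal/mol barrier in electronic energy above the minimum at the reactant end of the path at ωB97M-V/def2-TZVP//B3LYP-D3(BJ)/def2-SVP in the gas phase.

Now we can go through the guesses one at a time. On the forming bond, the blind forecast of 1.32 Å for C3-H8 at the transition state came out 0.09 Å too long, which counts as a hit. On the breaking bond, the forecast of 1.42 Å for C8-H8 came out 0.01 Å too short, which counts as a hit. On where the saddle point stands along the path, the blind forecast that the transition state would be late holds: this is a late transition state. On the energy, the blind forecast of 72.0 kcal/mol for the barrier in electronic energy above the minimum at the reactant end of the path at ωB97M-V/def2-TZVP//B3LYP-D3(BJ)/def2-SVP in the gas phase came out 10.3 kcal/mol too low.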